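`C[C:3]([CH3:8])=[CH:7]/[CH:5]=[N:1]/c1cccc(C(F)(F)F)c1>>C[C:3](=[CH2:8])/[CH:7]=[CH:5]\[NH:1]c1cccc(C(F)(F)F)c1`

`C[C:3]([CH3:8])=[CH:7]/[CH:5]=[N:1]/C1CC1>>C[C:3](=[CH2:8])/[CH:7]=[CH:5]\[NH:1]C1CC1`

Taken from left to right as drawn, each of the two reactions is a [1,5] sigmatropic shift of hydrogen from a methyl group, cis to the imine carbon and facing the lone pair of nitrogen, to the nitrogen of a 1-azadiene, giving a dienamine.

The single change between the two reactions is the group on N1: a 3-(trifluoromethyl)phenyl ring in the 3-(trifluoromethyl)phenyl member, a cyclopropyl ring in the cyclopropyl member. On the left-hand side of each reaction stands an imine: N1 is double-bonded to C5, C5 is single-bonded to C7, and C7 is double-bonded to C3. C3 carries two methyl groups, and the carbon of one of them, C8, holds H8. On the right-hand side stands the dienamine, in which N1 bears the former H8 and C8 is a methylene end. The bond changes are the same in both members, between the same named atoms. The H8-N1 bond forms and the H8-C8 bond breaks. C8-C3 rises to a double bond, and C7-C5 rises to a double bond. C3-C7 drops to a single bond, and C5-N1 drops to a single bond. On both sides of each reaction, the changed group is bonded to N1 through one ring carbon, and it therefore sits directly on an atom whose bonds change. In the cyclopropyl member that carbon belongs to a three-membered ring. In the 3-(trifluoromethyl)phenyl member it belongs to a six-membered ring, and the trifluoromethyl group stands on that ring at the meta position, with one ring carbon between its point of attachment and the carbon bonded to N1.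

Neither the kind of energy nor the level changes: each number is an electronic reaction energy at B3LYP-D3(BJ)/def2-SVP; lower means further towards the negative; at 1.0 kcal/mol or less apart, two reaction energies are too close to call; the structures of reactants and products were optimised once, in the gas phase, and both media use them; either member's reaction energy is a difference between the reactant and the product, each at its lowest located minimum: right-hand side less left-hand side. The reaction energies in the gas phase are 1.7 kcal/mol (the 3-(trifluoromethyl)phenyl member) and 6.0 kcal/mol (the cyclopropyl member); the difference comes to 4.3 kcal/mol, and the lower value belongs to the 3-(trifluoromethyl)phenyl member. For the reaction energy in a conductor-like polarizable continuum model of toluene the calculation returns 1.0 kcal/mol for the 3-(trifluoromethyl)phenyl member and 6.3 kcal/mol for the cyclopropyl member, so that the 3-(trifluoromethyl)phenyl member lies 5.3 kcal/mol lower. The difference, the cyclopropyl member's reaction energy less the 3-(trifluoromethyl)phenyl member's, is itself a reaction energy: that of a formal exchange, the cyclopropyl member's reaction run forwards and the 3-(trifluoromethyl)phenyl member's run backwards. The step from the gas phase to the conductor-like model of toluene changes the reaction energy of the 3-(trifluoromethyl)phenyl member by -0.7 kcal/mol and that of the cyclopropyl member by +0.3 kcal/mol; the difference between the two changes by 1.0 kcal/mol, from +4.3 kcal/mol to +5.3 kcal/mol. In this class, where 146 pairs of 120 reactions are counted, this change of medium shifts a reaction energy by 0.4 kcal/mol and the difference within a pair by 0.5 kcal/mol, median sizes; in eight pairs out of ten the difference changes by at most 0.9 kcal/mol; for the 95 pairs that can be ranked in the gas phase, the ranking in the conductor-like model of toluene is the same in 87, reversed in none and too close to call in 8; this pair is one of the pairs counted for the class. For a pair of the class that was not counted, take the difference as it stands in the gas phase and use that value in the conductor-like model of toluene: eight pairs out of ten stay within 0.9 kcal/mol; the ranking is kept in 87 of 95 ranked pairs; here the difference is no steadier than a single reaction energy, whose median shift is 0.4 kcal/mol against 0.5 kcal/mol; what is measured is the change of medium, not the error of the continuum model. For this pair the rule is off by 1.0 kcal/mol, a miss outside the 0.9 kcal/mol that covers eight pairs in ten; and the 3-(trifluoromethyl)phenyl member keeps the lower reaction energy from the gas phase to the conductor-like model of toluene.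

How often such an estimate holds was counted on some computed cases of the class; for further cases it may hold less often.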